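How high is the barrier when the two aryl halves of this molecule turn past each other? I want that figure before we talk about anything else on this scaffold, but first look at the drawing with me.

`[cH:5]1[c:4](-[c:7]2[c:10]([C:6]#N)c([nH]c(-c3ccc(Br)cc3)[cH:2]2)=O)[c:1](cc(c1)OC)[O:8]C`

Behind energies and structures stands OrbMol v2, which is a neural network potential.

One half is a benzene ring carrying two methoxy groups, one of them on the carbon opposite C4. The other half is a pyridone ring: a ring nitrogen bearing a hydrogen, a carbonyl carbon on one side of it, and on the other side a carbon holding a third ring, a phenyl ring with a bromine on its far carbon. No bond forms or breaks along the way, and start and end are drawn alike; the moving part is C7-C4, the bond joining the two halves.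

The motion is a biaryl-type turn through the plane.

Which atoms on each ring should I watch as that bond turns? Around C7-C4, C2 bears a hydrogen, C10 bears a cyano group, C5 bears a hydrogen and C1 bears a methoxy group. That leaves two ways for the rings to line up, with the cyano group meeting either a hydrogen or a methoxy group. Which pairing does this passage take? At the transition state C10 faces C5 and C2 faces C1.

Only this passage was computed, not the one that brings C10 past C1.

How far do the rings have to turn to reach that alignment? The twist of one ring against the other is about 55° in the form it leaves, 0° at the saddle point and about 55° in the form it reaches. At the saddle point the torsion angle C10-C7-C4-C1 comes to 180°.

How tight do the two edges get at that moment? At the transition state, where C10 meets C5, C6···H5 is down to 2.06 Å. On the edge where C2 faces C1, the closest contact at the transition state is H2···O8 at 1.93 Å.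

Does the frame between the rings give way at all? At the transition state C7-C4 stands at 1.50 Å; it is 1.48 Å in the form it leaves and 1.48 Å in the form it reaches. The angle C7-C4-C1 is 121° in the form it leaves, 125° in the transition state and 121° in the form it reaches.

The potential stands in for ωB97M-V with def2-TZVPD.

Now to the energies that answer my opening question.

The zero is the starting minimum, in gas-phase electronic energy.

The turn costs a climb of 9.3 kcal/mol to the saddle point.

The path began from one initial conformer.

And how do the two ends of the motion compare? End minus start is 0.2 kcal/mol, too little to call one the lower.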